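`C[C:4]#[N+:7][N-:9]/[C:8](C)=[N:1]/C1CCCC1`

One bond has to be made, C4-N1, and no bond has to be broken outright in the reaction as drawn, `C[C:4]#[N+:7][N-:9]/[C:8](C)=[N:1]/C1CCCC1>>C[c:4]1[n:7][n:9][c:8](C)[n:1]1C1CCCC1`. The step drawn here, read from left to right, is a ring closure of an N-imidoyl nitrile imine to a 4H-1,2,4-triazole. The reactant is an open chain with formal charges on two neighbouring nitrogen atoms: N7 carries the positive charge and N9 the negative one. N7 is joined to C4 by a triple bond, and C4 bears a methyl group. N9 is bonded to C8, which bears another methyl group and is joined to N1 by a double bond. N1 carries a cyclopentyl group. The new bond C4-N1 links the two ends of this chain of five atoms. In the product, C4-N7 is drawn as a double bond, N9-C8 rises to a double bond, and C8-N1 drops to a single bond. The product is a neutral five-membered ring of C4, N7, N9, C8 and N1, and N1 now has three single bonds: to C4, to C8 and to the cyclopentyl group. Nothing was optimised in a solvent model: the gas-phase geometries are kept, and the energy in such a model is computed on them as they are; as its zero a barrier has the reactant at its lowest located minimum; the barriers told here are electronic energies, all at B3LYP-D3(BJ)/def2-SVP. For this step a barrier of 4.9 kcal/mol in the gas phase stands beside one of 5.1 kcal/mol in a conductor-like polarizable continuum model of toluene, and the shift is +0.2 kcal/mol. Among the steps counted for the class, 44 in all, the barrier shifts by a median of +0.5 kcal/mol, in eight of ten steps by +0.2 kcal/mol to +0.8 kcal/mol; this step belongs to those counted and lies at the lower edge of that span. Where a further step of this class comes in, the barrier in the conductor-like model of toluene is estimated as the one in the gas phase plus 0.5 kcal/mol; the margin on that is 0.3 kcal/mol (so far does the span reach from its median); the margin takes up the spread of the shift: how near a continuum model comes to a real solvent is another matter; at 0.3 kcal/mol the margin is over half of the median's 0.5 kcal/mol: the rule says which way the barrier shifts rather than how far. Taking this step as the case, 4.9 kcal/mol plus 0.5 kcal/mol is 5.4 kcal/mol, while the conductor-like model of toluene gives 5.1 kcal/mol; the gap, 0.3 kcal/mol, lies inside the margin; had nothing been added, only 0.2 kcal/mol would lie between the two: this step is served better without the rule.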